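`CN1[CH2:4][C:7](c2ccccc2)=[C:2](C)[CH2:1]1`

The bonds at issue are H4-H1, H4-C4 and C1-H1, and the reaction that holds them is `CN1[CH2:4][C:7](c2ccccc2)=[C:2](C)[CH2:1]1>>Cn1[cH:4][c:7](-c2ccccc2)[c:2](C)[cH:1]1.[H][H]`. As drawn, from left to right, this step is a loss of dihydrogen from a five-membered ring (a 1,4-elimination across the ring). On the left stands one molecule, `C[C:2]1=[C:7](c2ccccc2)[CH2:4]N(C)[CH2:1]1`: a five-membered ring of one nitrogen and four carbons, with a methyl group on the nitrogen. C4 and C1 are the two ring carbons bonded to that nitrogen, and each carries two hydrogens, H4 being one of those on C4 and H1 one of those on C1. Between them lie C7, which bears a phenyl group, and C2, which bears a methyl group, joined by the five-membered ring's one double bond. On the right stand two molecules. One is `C[c:2]1[cH:1]n(C)[cH:4][c:7]1-c1ccccc1`, a pyrrole; the other is `[H][H]`, dihydrogen. H4-H1 is the one new bond, formed between the two hydrogens, while H4-C4 and C1-H1 are lost. C4 and C1 each carry one hydrogen in the pyrrole. In a Kekulé drawing of that ring, C4-C7 rises to a double bond, C2-C1 rises to a double bond, and C7-C2 drops to a single bond. A reaction energy is the difference between the separate, relaxed molecules of the two sides; the comparison is of electronic energies in the gas phase; one set of geometries, optimised at B3LYP-D3(BJ)/def2-SVP, serves both levels. The reaction energy of this step is 4.2 kcal/mol at B3LYP/def2-SVP, 6.2 kcal/mol at B3LYP-D3(BJ)/def2-SVP: the reaction energy shifts by +2.0 kcal/mol. In this class, with 210 steps counted, the same change of level shifts the reaction energy by +1.7 kcal/mol in the median, by +1.4 kcal/mol to +2.1 kcal/mol in eight of ten; among those counted, this step lies inside that span. For a further step in this class, the reaction energy at B3LYP-D3(BJ)/def2-SVP is estimated as the one at B3LYP/def2-SVP plus 1.7 kcal/mol; 0.4 kcal/mol is the margin (how far that span reaches from its median); such a margin covers the move from one level to the other and says nothing of the error left at the second. On this step: 4.2 kcal/mol plus 1.7 kcal/mol gives 5.9 kcal/mol, against 6.2 kcal/mol at B3LYP-D3(BJ)/def2-SVP, a gap of 0.3 kcal/mol, inside the margin.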